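Two bonds have to be made in `O=C(C(F)(F)F)[C:2]#[N+:3][S-:6].CN(C)C(=O)[C:8]#[N:5]>>CN(C)C(=O)[c:8]1[s:6][n:3][c:2](C(=O)C(F)(F)F)[n:5]1`: C2-N5 and S6-C8. C2-N3 and N5-C8 are drawn as triple bonds on the left, and on the right both stand in the new ring. C2 carries the trifluoroacetyl group and C8 carries the dimethylamide group, and each group stays on its carbon. The product holds a five-membered ring of one sulfur, two nitrogen and two carbon atoms. As drawn, from left to right, this step is a 1,3-dipolar cycloaddition of a nitrile sulfide to a nitrile. How high is the barrier on the way to this ring? What becomes of that number when the kind of energy changes, and what becomes of it when the level of theory changes while the structures stay as they are? Energies are given in electronic energy at ωB97M-V/def2-TZVP//B3LYP-D3(BJ)/def2-SVP in the gas phase, unless something else is named, and a barrier is counted from the separated molecules. In these terms the calculation assigns the saddle point a barrier in electronic energy above the separated molecules at ωB97M-V/def2-TZVP//B3LYP-D3(BJ)/def2-SVP in the gas phase that comes to 5.9 kcal/mol. The kinds of energy come next, starting from this bare electronic energy. Zero-point energy enters with a barrier in electronic energy with zero-point energy above the separated molecules at ωB97M-V/def2-TZVP//B3LYP-D3(BJ)/def2-SVP in the gas phase that comes to 6.6 kcal/mol. The enthalpy of activation is the enthalpy of the saddle point minus the enthalpy of the separated molecules, each including zero-point energy and thermal energy. For this kind of energy the step has a barrier in enthalpy above the separated molecules at ωB97M-V/def2-TZVP//B3LYP-D3(BJ)/def2-SVP in the gas phase that comes to 6.3 kcal/mol. Free energy is the following kind, and there the saddle point carries a barrier in free energy (harmonic, 1 atm) above the separated molecules at ωB97M-V/def2-TZVP//B3LYP-D3(BJ)/def2-SVP in the gas phase that comes to 19.6 kcal/mol. With the low modes taken after Grimme, the step has a barrier in free energy (low modes after Grimme, 1 atm) above the separated molecules at ωB97M-V/def2-TZVP//B3LYP-D3(BJ)/def2-SVP in the gas phase that comes to 20.7 kcal/mol. The standard state is the remaining choice. In the harmonic treatment the change of standard state brings a barrier in free energy (harmonic, 1 M) above the separated molecules at ωB97M-V/def2-TZVP//B3LYP-D3(BJ)/def2-SVP in the gas phase that comes to 17.7 kcal/mol. With the low modes after Grimme it brings a barrier in free energy (low modes after Grimme, 1 M) above the separated molecules at ωB97M-V/def2-TZVP//B3LYP-D3(BJ)/def2-SVP in the gas phase that comes to 18.8 kcal/mol. The geometries can also be kept while the method changes. Keeping the structures of the saddle point and of the minima on both sides as B3LYP-D3(BJ)/def2-SVP gave them, the barrier in electronic energy above the separated molecules in the gas phase is 3.2 kcal/mol at B3LYP-D3(BJ)/def2-SVP, 6.6 kcal/mol at M06-2X/6-311+G(d,p), 5.4 kcal/mol at M06-2X/6-31G(d), 6.7 kcal/mol at ωB97X-D/def2-SVP and 5.9 kcal/mol at ωB97M-V/def2-TZVP. Taken one at a time, going from B3LYP-D3(BJ)/def2-SVP to M06-2X/6-31G(d)//B3LYP-D3(BJ)/def2-SVP, in electronic energy in the gas phase, raises the barrier, counted from the separated molecules, by 2.2 kcal/mol. Likewise, going from B3LYP-D3(BJ)/def2-SVP to M06-2X/6-311+G(d,p)//B3LYP-D3(BJ)/def2-SVP, in electronic energy in the gas phase, raises the barrier, counted from the separated molecules, by 3.4 kcal/mol. In the same way, going from B3LYP-D3(BJ)/def2-SVP to ωB97X-D/def2-SVP//B3LYP-D3(BJ)/def2-SVP, in electronic energy in the gas phase, raises the barrier, counted from the separated molecules, by 3.5 kcal/mol. Where does the step lead? It has a -47.6 kcal/mol reaction energy in electronic energy between the minima at the two ends of the path at B3LYP-D3(BJ)/def2-SVP in the gas phase. It also has a -57.7 kcal/mol reaction energy in electronic energy between the minima at the two ends of the path at ωB97M-V/def2-TZVP//B3LYP-D3(BJ)/def2-SVP in the gas phase.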